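The forecaster saw two drawn structures, the list of bonds that change, and the method that would be used. It saw no geometry of the saddle point, no energy, no bond order. The starting molecule is `[H]/N=[C:9](/N)[N:2](C)C[N:7]=[O:8]`. In it N2 carries a methyl group, the amidine carbon C9 and a methylene group, and that methylene group leads on to the nitroso nitrogen N7, which is doubly bonded to O8. The product is `[H]/N=[C:9](/N)[O:8][N:7]1C[N:2]1C`. There N2, N7 and the methylene carbon make up a three-membered ring, and C9 hangs on O8.

What has to happen can be read off these drawings. N2-N7 forms, C9-O8 forms, and N2-C9 breaks. The N7-O8 bond drops to a single bond. The four reacting atoms N2, N7, O8 and C9 form a ring of four atoms at the transition state.

How high would the climb be? The forecaster reasoned that a carbon migrating across four centres would be bonded to both ends at once with poor overlap. It reasoned that closing a small ring of two nitrogens and one carbon would add to the cost. The forecaster thought that N2 would give up its lone-pair donation into the amidine group before the new conjugation through O8 could replace it. In the forecaster's view the nitroso group would help somewhat, but that help was expected to be too small to make the step easy. A high barrier was therefore expected.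

What would the saddle point look like? The forecaster assumed that the product would lie well above the reactant. From that it inferred that the transition state should be late, with both new bonds expected to be fairly short already and the breaking bond expected to be largely gone.

Now the calculation, beginning with the geometry. The nitrogen-nitrogen contact comes out as N2-N7 measuring 1.51 Å at the transition state, to be set beside N2-N7 measuring 1.46 Å at the product end of the path. On this distance, the blind forecast of 1.75 Å for N2-N7 at the transition state came out 0.24 Å too long.

The carbon-oxygen contact is the next question. The optimised saddle point has C9-O8 measuring 1.89 Å, and the finished bond appears as C9-O8 measuring 1.39 Å at the product end of the path. The blind forecast of 1.85 Å for C9-O8 at the transition state came out 0.04 Å too short, which counts as a hit.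

The bond that has to go is N2-C9. The path starts with N2-C9 measuring 1.40 Å at the reactant end of the path and reaches N2-C9 measuring 1.73 Å at the transition state.

How far has each bond come in terms of bond order? A word on definitions: bond orders are Wiberg bond orders in the IAO basis and charges are IAO charges, at B3LYP-D3(BJ)/def2-SVP. By that count N2-N7 has made 88% of its change in bond order at the transition state, while C9-O8 has made 40% of its change in bond order. For the breaking bond, N2-C9 has made 46% of its change in bond order. As for the sequence, along the path N2-N7 changes before N2-C9, and along the path N2-C9 and C9-O8 change together. The nitroso bond is found with an N7-O8 bond order of 1.09 at the transition state. Over the whole event, the three forming and breaking bonds have made 58% of their change in bond order on average. Concerning the place of the saddle point on the path, the blind forecast that the transition state would be late does not hold: the saddle point is central.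

Where does the charge go meanwhile? The oxygen shows a charge of -0.24 e on O8 at the reactant end of the path and a charge of -0.51 e on O8 at the transition state. The amine nitrogen shows a charge of -0.19 e on N2 at the reactant end of the path and a charge of -0.02 e on N2 at the transition state.

The energies remain. For these, energies are given in electronic energy at M06-2X/def2-TZVP//B3LYP-D3(BJ)/def2-SVP in the gas phase, unless something else is named, and a barrier is counted from the minimum at the reactant end of the path. The two ends of the path are separated by a reaction energy in electronic energy between the minima at the two ends of the path at M06-2X/def2-TZVP//B3LYP-D3(BJ)/def2-SVP in the gas phase that comes to 14.1 kcal/mol. A second functional on the same geometries yields a barrier of 67.4 kcal/mol in electronic energy above the minimum at the reactant end of the path at ωB97M-V/def2-TZVP//B3LYP-D3(BJ)/def2-SVP in the gas phase. The reference method returns a barrier of 67.1 kcal/mol in electronic energy above the minimum at the reactant end of the path at M06-2X/def2-TZVP//B3LYP-D3(BJ)/def2-SVP in the gas phase. Against this height, the blind forecast of 45.0 kcal/mol for the barrier in electronic energy above the minimum at the reactant end of the path at M06-2X/def2-TZVP//B3LYP-D3(BJ)/def2-SVP in the gas phase came out 22.1 kcal/mol too low.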